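`c1(CO[C:5](=[O:7])[N:9]2[C@H:8]([C:4](=O)NC[C@@H]3CC(Br)=NO3)[CH2:1][CH2:6][CH2:3][CH2:2]2)cc2ccccc2nc1`

Start with what hangs on the ring: N9 carries a carbamate through C5, whose oxygen arm runs by way of a methylene to a quinoline, and C8 carries an amide through C4, whose nitrogen runs by way of a methylene to a bromoisoxazoline.

`c1(CO[C:5](=[O:7])[N:9]2[C@H:8]([C:4](=O)NC[C@@H]3CC(Br)=NO3)[CH2:1][CH2:6][CH2:3][CH2:2]2)cc2ccccc2nc1`

The atoms that move are C8-C1-C6-C3-C2-N9, with the bond from N9 back to C8 closing the ring. What happens here is a piperidine ring passing out of its chair. The chair is the one in which C4 on C8 is axial.

The forecaster, holding only the drawing and the motion, saw N9 as nearly flat and joined to C5, and judged that this softened the torsions around it, placing the barrier slightly under the usual value for a plain carbocycle. C4 seemed to sit axial on C8 for a good reason, since an equatorial amide would clash with the flat carbamate plane. Any twist-boat had to keep C4 roughly perpendicular to that plane, and a pseudo-axial or isoclinal place on C8 looked able to do this at a modest penalty, with a small gain from losing the contacts between C4 and the axial hydrogens on C6 and C2. The forecaster still charged the twist-boat for eclipsed bonds along C1-C6 and C3-C2, though the flatness at N9 took back part of that cost and left the end a little under the carbocyclic gap. The amide hydrogen might touch O7 at the start, and straining that contact would lift the end slightly. The quinoline and bromoisoxazoline arms were taken as spectators, with folding as possible noise.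

The source of the energies and geometries is a neural network potential, OrbMol v2. From the chair the ring moves to a twist-boat. The ring's puckering amplitude is 0.54 Å in the chair, 0.58 Å at the top and 0.73 Å in the twist-boat. Gas-phase electronic energy is meant, measured from the starting minimum, unless said otherwise. The climb costs an 8.0 kcal/mol barrier in electronic energy. The barrier is that of one starting conformer. For the barrier in electronic energy the guess came to 9.5 kcal/mol, 1.5 kcal/mol too high. The thermal terms bring this to 8.4 kcal/mol as the free energy of activation at 298 K (low modes treated after Grimme). The step ends 2.4 kcal/mol above its start in electronic energy. For the end minus the start in electronic energy the forecast was 4.2 kcal/mol, 1.8 kcal/mol too high. The free energy of the step at 298 K comes to 2.3 kcal/mol. That leaves a return barrier of 5.6 kcal/mol in electronic energy. The tilt about N9-C5, counted from flat, measures about 10° at the top. The potential stands in for ωB97M-V/def2-TZVPD. Whether this chair is the lower of the two was not computed. Other ways out of this chair, and the other chair, were not computed.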